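For the step `CC/[CH:5]=[N+:1](/C)[O-:4].NC(=O)[CH:7]=[CH2:9]>>CC[C@H:5]1[N:1](C)[O:4][CH2:9][C@H:7]1C(N)=O`, which bonds are made and changed, and how does its barrier stand between two kinds of calculation and among the steps of its class?

The step drawn here, read from left to right, is a 1,3-dipolar cycloaddition of a nitrone to an alkene.

The bonds to be made are C5-C7 and O4-C9. Two bonds form: C5-C7 joins a carbon of the nitrone to a carbon of the alkene, and O4-C9 joins the oxygen of the nitrone to the other alkene carbon. C5-N1 drops to a single bond, and C7-C9 drops to a single bond. N1-O4 is drawn as a single bond on both sides of the arrow.

The nitrone presents a chain of three atoms, C5, N1 and O4. C5 bears an ethyl group and one hydrogen and is doubly bonded to N1. N1 bears a methyl group and the formal positive charge. O4 is bonded to N1 alone and bears the formal negative charge. The alkene has two carbons. C7 bears one hydrogen and the primary amide group, attached through its carbonyl carbon, and C9 is a methylene end. The ethyl, methyl and amide groups are drawn unchanged on both sides of the arrow.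

At the saddle point the reacting atoms form a ring of five atoms, and that structure is exo, with the amide carbonyl group s-trans to the reacting C7-C9 double bond.

The product has a new saturated ring of five atoms, running C5, N1, O4, C9, C7, and it carries no formal charges. In it C5 bears the ethyl group and C7 the amide group, each with one hydrogen, and both are drawn as stereocentres.

On geometries from B3LYP-D3(BJ)/def2-SVP throughout: electronic energies in the gas phase, with barriers from the separated molecules.

At B3LYP/def2-SVP this step's barrier is 16.4 kcal/mol, at B3LYP-D3(BJ)/def2-SVP 7.1 kcal/mol: a move by -9.3 kcal/mol.

The 299 steps of its class computed alike show -8.6 kcal/mol in the median for that change, eight of ten between -10.1 kcal/mol and -7.3 kcal/mol: this step lies inside that span.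

Add the class's median to a barrier at B3LYP/def2-SVP: in eight of ten or more of these steps the sum lay within 1.5 kcal/mol of the barrier at B3LYP-D3(BJ)/def2-SVP; on a next step of the class allow for as much.

Held against this step: the sum, 7.8 kcal/mol, lies 0.7 kcal/mol from the barrier at B3LYP-D3(BJ)/def2-SVP, 7.1 kcal/mol: inside the allowance.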